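Start with what you can read off the drawing: the groups that sit on the reacting atoms and right next to them. Here is the reaction: `O=[c:8]1[o:6][c:9](-c2ccc(Oc3ccccc3)s2)[n:5][s:3]1>>O=[C:8]=[O:6].c1ccc(Oc2ccc([C:9]#[N+:5][S-:3])s2)cc1`. The step drawn here, read from left to right, is a loss of carbon dioxide from a 1,3,4-oxathiazol-2-one to a nitrile sulfide.

What sits on C9? It carries a thiophene ring, joined through a carbon of that ring by a single bond. The thiophene holds a phenoxy group on the carbon at the other side of its own sulfur atom. And C8? It bears an unlabelled carbonyl oxygen outside the ring, and its two ring neighbours are O6 and S3. N5 has C9 and S3 as its neighbours and bears no further group. Walk round the heterocycle and you pass C8, O6, C9, N5 and S3, then come back to C8. Now count the atoms of that ring: it is five-membered. Drawn with localised bonds, it has a double bond between C9 and N5.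

Which bonds change? Two ring bonds break, C9-O6 and S3-C8. The ring opens at these two places, and the nitrogen-sulfur bond stays in place. What is new in the products? C8-O6 rises to a double bond, and C8 now stands between two doubly bonded oxygens as the free molecule `O=C=O`. C9-N5 rises to a triple bond in the open chain of `[S-:3][N+:5]#[C:9]c1ccc(Oc2ccccc2)s1`, where C9 still bears the thiophene ring, N5 has a formal positive charge and S3, now the terminal atom, a formal negative charge.

Counted from the reactant at its lowest located minimum: electronic energies, gas phase, geometries from B3LYP-D3(BJ)/def2-SVP throughout. This step's barrier reads 33.4 kcal/mol at B3LYP-D3(BJ)/def2-SVP and 32.0 kcal/mol at B3LYP-D3(BJ)/def2-TZVP, a move by -1.4 kcal/mol. Its class, 97 steps computed alike, has a median of -0.6 kcal/mol for that change, with eight of ten from -0.8 kcal/mol to -0.3 kcal/mol: this step lies under the lower end of that span. For a next step of this class computed alike: add the class's median to the barrier at B3LYP-D3(BJ)/def2-SVP and allow for 0.3 kcal/mol: so near the sum came to the barrier at B3LYP-D3(BJ)/def2-TZVP in eight of ten or more of these steps. Held against this step: the sum, 32.8 kcal/mol, lies 0.8 kcal/mol from the barrier at B3LYP-D3(BJ)/def2-TZVP, 32.0 kcal/mol: outside the allowance. On the same geometries the more reliable ωB97M-V/def2-TZVP gives this step a barrier of 40.2 kcal/mol.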